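`C[c:4]1o[c:6](N)[c:9](C)[cH:8]1`

Bonds to track, made or changed, by label: C6-C4, C6-C9, C9-C8 and C4-C8, in the reaction `C[c:4]1o[c:6](N)[c:9](C)[cH:8]1>>C[C:4]12O[C:6]1(N)[C:9](C)=[CH:8]2`. The steps of one class all share one pattern of changing bonds between the same elements; in this step a carbon-carbon bond forms, an aromatic carbon-carbon bond becomes a double bond, two aromatic carbon-carbon bonds become single bonds and two aromatic carbon-oxygen bonds become single bonds; the members are steps that start from one molecule, taken from a public data set and computed anew. For the class it counts which bonds change and which of them share an atom, nothing else in the molecule; no member has more than 10 non-hydrogen atoms.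

The reactant is a furan, a five-membered aromatic ring of one oxygen and four carbons. C4 and C6 are the two ring carbons bonded to the oxygen. C4 carries a methyl group and C6 carries an amino group. The other two ring carbons link them: C9 is bonded to C6 and carries a second methyl group, while C8 is bonded to C4 and carries the ring's one hydrogen. C4 and C6 have no direct bond in the reactant, being joined through the oxygen on one side and through C9 and C8 on the other. C6-C4 forms in this step, and it is the one bond that forms; none breaks outright. C6-C9 drops to a single bond, C4-C8 drops to a single bond, and C9-C8 rises to a double bond. The product is bicyclic, with the new bond shared by a three-membered ring containing the oxygen and a four-membered all-carbon ring containing the double bond. C4 now bears methyl, oxygen, C6 and C8, and C6 bears amino, oxygen, C4 and C9.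

Electronic energies in the gas phase, barriers from the minimum at the reactant end of the path; both levels on geometries from B3LYP-D3(BJ)/def2-SVP. Between B3LYP-D3(BJ)/def2-SVP and ωB97M-V/def2-TZVP this step's barrier moves by -1.0 kcal/mol: from 90.6 kcal/mol to 89.6 kcal/mol. The class's own record, 61 steps computed alike: a median move of -2.3 kcal/mol, eight of ten from -3.2 kcal/mol to -1.2 kcal/mol: this step lies over the upper end of that span. What carries over to a next step computed alike is the barrier at B3LYP-D3(BJ)/def2-SVP plus the class's median, with an allowance of 1.1 kcal/mol, as an estimate of the barrier at ωB97M-V/def2-TZVP: it held in eight of ten or more of these steps. Taken as it is, this step's barrier at B3LYP-D3(BJ)/def2-SVP misses the one at ωB97M-V/def2-TZVP by 1.0 kcal/mol; the class's median added gives a sum of 88.3 kcal/mol, 1.3 kcal/mol away: outside the allowance; for this one step adding the median widens the miss. This step belongs to the 61 steps counted.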